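Let me see what I have. `C[CH2:6][OH:3].COC[C:4](c1ccccc1)=[O:1]>>C[CH:6]=[O:3].COC[C@H:4](c1ccccc1)[OH:1]`. On the left stand two molecules. C6 carries a methyl group, the oxygen O3 with H3 on it, and H6 beside one further hydrogen. C4 is a carbonyl carbon. O1 is double-bonded to it, and a phenyl ring and a methoxymethyl group are attached to it.

Now the right side. H6 has moved from C6 to C4. H3 has moved from O3 to O1. So two bonds form, H6-C4 and H3-O1. Two break, H6-C6 and O3-H3. C6-O3 rises to a double bond. C4-O1 drops to a single bond. The phenyl ring and the methoxymethyl group stay on C4. All of this is drawn as one reaction step.

The step drawn here, read from left to right, is an uncatalysed transfer of two hydrogens from an alcohol to a carbonyl group.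

One saddle point lies between the two sides. How high is it? Counted from where? Does the answer move when the level of theory changes? I take these in turn.

I fix my convention now: the setting, unless another is named: electronic energy, ωB97M-V/def2-TZVP//B3LYP-D3(BJ)/def2-SVP, the gas phase, with a barrier measured from the separated molecules. For this saddle point I have a barrier that comes to 29.7 kcal/mol above the separated molecules, in electronic energy at ωB97M-V/def2-TZVP//B3LYP-D3(BJ)/def2-SVP in the gas phase.

Now the zero. Two partners can be counted from apart, or from the complex they form at the reactant end of the path. I take that complex as my second starting point. Recounted, the saddle point carries a barrier that comes to 37.0 kcal/mol above the complex of the two partners, in electronic energy at ωB97M-V/def2-TZVP//B3LYP-D3(BJ)/def2-SVP in the gas phase.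

How far apart do the two zeros lie at the level of the geometry? Counted from the complex of the two partners the barrier in electronic energy at B3LYP-D3(BJ)/def2-SVP in the gas phase is 11.9 kcal/mol higher than counted from the separated molecules. The depth of the complex is no sharp number here: in a double-zeta basis close partners borrow each other's basis functions, and that lowers both the complex and the transition state by a few kcal/mol against the separated molecules.

The saddle point itself stays one structure throughout. Now the level of theory. I hold the geometries still and change only the method behind the energy. Keeping the structures of the saddle point and of the minima on both sides as B3LYP-D3(BJ)/def2-SVP gave them, the barrier in electronic energy above the separated molecules in the gas phase is 21.6 kcal/mol at B3LYP-D3(BJ)/def2-SVP, 25.0 kcal/mol at B3LYP-D3(BJ)/6-31G(d), 23.1 kcal/mol at PBE0-D3(BJ)/def2-TZVP and 29.7 kcal/mol at ωB97M-V/def2-TZVP.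

I take the shifts one at a time, each against the level of the geometry. In electronic energy in the gas phase, the change from B3LYP-D3(BJ)/def2-SVP to B3LYP-D3(BJ)/6-31G(d)//B3LYP-D3(BJ)/def2-SVP raises the barrier, counted from the separated molecules, by 3.4 kcal/mol. Next, in electronic energy in the gas phase, the change from B3LYP-D3(BJ)/def2-SVP to PBE0-D3(BJ)/def2-TZVP//B3LYP-D3(BJ)/def2-SVP raises the barrier, counted from the separated molecules, by 1.5 kcal/mol.

That leaves where the step leads. I look at the two minima at the ends of the path. The step shows a reaction energy of 5.8 kcal/mol between the minima at the two ends of the path, in electronic energy at B3LYP-D3(BJ)/def2-SVP in the gas phase. It has a reaction energy of 3.8 kcal/mol between the minima at the two ends of the path, in electronic energy at ωB97M-V/def2-TZVP//B3LYP-D3(BJ)/def2-SVP in the gas phase.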